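What barrier and what transition state belong to the step `COc1ccc([C:2](=[O:8])[SiH2:1]C)cc1>>COc1ccc([C:2][O:8][SiH2:1]C)cc1`?

The forecaster pictured silicon bridging C2 and O8 at once on its way across the carbonyl unit. The step drawn here, read from left to right, is a 1,2-shift of silicon from carbon to oxygen in an acylsilane. On the left of the drawing, C2 carries the methoxy-substituted benzene ring, is double-bonded to O8 and is single-bonded to Si1, and Si1 carries two hydrogens and a methyl group. On the right, Si1 sits on O8, and C2 keeps the ring and O8 with no other partner, a divalent carbon. Si1-O8 forms, Si1-C2 breaks, and C2-O8 drops to a single bond. The ring and the methoxy group are drawn alike on both sides.

The forecaster reasoned that the strong affinity of silicon for oxygen would drive the shift. The price should be the loss of the carbon-oxygen double bond and the creation of that divalent carbon. The forecaster expected the oxygen lone pair to donate into the empty carbon orbital, and it expected the electron-rich ring to delocalize that centre further. Even so, the product should lie above the closed-shell reactant, so the step should be clearly uphill. Because of that climb the transition state was expected to look like the product. The forecaster pictured the carbon-oxygen bond already lengthened toward a single bond, and it pictured silicon well on its way to oxygen. Si1-C2 should be clearly stretched beyond its normal length at the transition state. Si1-O8 should be somewhat longer than a normal single bond yet short enough for real bonding. The methoxy group was thought to lower the barrier by stabilising the emerging carbon centre. The small substituents on silicon should permit the tight bridging geometry. The forecaster concluded that the barrier would be thermally accessible but slow at room temperature, and that the transition state would be late.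

How far has Si1-C2 stretched at the saddle point? The calculation takes the breaking bond from an Si1-C2 distance of 1.95 Å at the reactant end of the path to an Si1-C2 distance of 2.05 Å at the transition state. The forecast of 2.28 Å for Si1-C2 came out 0.23 Å too long.

And the new bond to oxygen? The path ends with an Si1-O8 distance of 1.72 Å at the product end of the path, and the optimised structure on the way there has an Si1-O8 distance of 1.82 Å at the transition state. The forecast of 1.92 Å for Si1-O8 came out 0.10 Å too long, which counts as a hit.

How far have the bonds come? For this question, charges are IAO charges and bond orders are Wiberg bond orders in the IAO basis, at B3LYP-D3(BJ)/def2-SVP. The calculation sets the bonding among Si1, C2 and O8 at an Si1-O8 bond order of 0.46 at the transition state, an Si1-C2 bond order of 0.50 and a C2-O8 bond order of 1.48. Si1-O8 has made 64% of its change in bond order, while Si1-C2 has made 47% of its change in bond order. At the transition state, Si1-C2 is less advanced than Si1-O8. On average the two forming and breaking bonds stand at 55% of their change in bond order at the transition state. The blind forecast that the transition state would be late does not hold: the saddle point is central.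

Where does the charge go on the way up? Silicon starts from a charge of 0.71 e on Si1 at the reactant end of the path and stands at a charge of 0.95 e on Si1 at the transition state. For C2 the path runs from a charge of 0.12 e on C2 at the reactant end of the path to a charge of 0.02 e on C2 at the transition state. O8 runs from a charge of -0.41 e on O8 at the reactant end of the path to a charge of -0.50 e on O8 at the transition state.

How high is the step? Unless something else is named, an energy here is a free energy (low modes after Grimme, 1 M) at ωB97M-V/def2-TZVP on geometries from B3LYP-D3(BJ)/def2-SVP in the gas phase and a barrier is counted from the reactant at its lowest located minimum. For the whole step the calculation gives a reaction energy of 24.8 kcal/mol at ωB97M-V/def2-TZVP//B3LYP-D3(BJ)/def2-SVP in the gas phase, in free energy (low modes after Grimme, 1 M), between the reactant and the product, each at its lowest located minimum. The climb to the transition state comes out as a barrier of 28.2 kcal/mol at ωB97M-V/def2-TZVP//B3LYP-D3(BJ)/def2-SVP in the gas phase, in free energy (low modes after Grimme, 1 M), above the reactant at its lowest located minimum. The blind forecast of 31.0 kcal/mol for the barrier in free energy (low modes after Grimme, 1 M) above the reactant at its lowest located minimum at ωB97M-V/def2-TZVP//B3LYP-D3(BJ)/def2-SVP in the gas phase came out 2.8 kcal/mol too high.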